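What changes, bond by bond, when this ring gives up its sulfur, and what barrier does that step have?

Start with the groups at the reacting atoms, in the drawing itself: `COC(=O)C[C:8]1=[C:6](C)[CH2:3][S:4](=O)(=O)[CH2:5]1>>COC(=O)C[C:8]([C:6](C)=[CH2:3])=[CH2:5].O=[S:4]=O`. The step drawn here, read from left to right, is a cheletropic loss of sulfur dioxide from a 3-sulfolene to a diene.

The reactant, `COC(=O)C[C:8]1=[C:6](C)[CH2:3][S:4](=O)(=O)[CH2:5]1`, is a single ring of five members, four carbons and one sulfur. The sulfur, S4, bears two oxygens, each drawn with a double bond, and both oxygens stay on it from one side of the arrow to the other. S4 is joined to two ring methylene carbons, C3 and C5, and each of these carries two hydrogens and no other substituent. C3 is bonded to C6, and C5 is bonded to C8. C6 and C8 share the one carbon-carbon double bond of the ring. C6 carries a methyl group. C8 carries a side chain: a methylene carbon that leads on to a methyl ester group. C3 and C5 are alike as drawn, but the carbons they are attached to are different.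

Five bonds change in the drawing, and two of them are the bonds to sulfur: C3-S4 breaks and C5-S4 breaks. The ring opens, and S4 leaves with its two oxygens as sulfur dioxide, `O=S=O`. The other three bonds lie among the carbons and make the diene `[CH2:3]=[C:6](C)[C:8](=[CH2:5])CC(=O)OC`: C3-C6 rises to a double bond, C8-C5 rises to a double bond, and C6-C8 drops to a single bond. C3 and C5 are now terminal methylene ends, while C6 keeps its methyl group and C8 its ester side chain. No hydrogen moves, and no outside atom enters: one molecule on the left gives two on the right.

B3LYP-D3(BJ)/def2-SVP for energies, geometries and harmonic frequencies alike, an ideal gas at 298.15 K and 1 atm; in this class one molecule passes through the saddle point, and barriers count from the reactant at its lowest located minimum. A Gibbs free energy of activation adds to the electronic barrier the changes in zero-point energy, thermal enthalpy and, times minus the temperature, entropy. A correction of -1.4 kcal/mol leads from 18.7 kcal/mol in electronic energy to 17.3 kcal/mol in free energy. 488 reactions counted for the class: a median correction of -2.6 kcal/mol, four in five between -3.3 kcal/mol and -1.8 kcal/mol; here it lies over that range. Among these reactions a correction of -2.6 kcal/mol brought the electronic barrier to the one in free energy, within a margin of 0.8 kcal/mol, in at least four cases in five. Here: 18.7 kcal/mol less 2.6 kcal/mol leaves 16.1 kcal/mol, against 17.3 kcal/mol computed: 1.2 kcal/mol apart, outside the margin. On the same geometries the more reliable ωB97M-V/def2-TZVP gives this step an electronic barrier of 33.3 kcal/mol.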